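What does the step `[CH2:1]=[S+:7][O-:3].CO[CH:6]=[CH2:9]>>CO[C@H:6]1[O:3][S:7][CH2:1][CH2:9]1` do to its bonds and to the atoms that carry them?

The step drawn here, read from left to right, is a 1,3-dipolar cycloaddition of a sulfine (a thiocarbonyl oxide) to an alkene.

C1-C9 and O3-C6 are the two bonds to be made, C1-S7 drops to a single bond, and C9-C6 drops to a single bond; these two double bonds are gone on the product side. The sulfine `[CH2:1]=[S+:7][O-:3]` is a chain of three heavy atoms: C1, with two hydrogens, is doubly bonded to S7, which bears the formal positive charge, and O3, bonded to S7 alone, bears the formal negative charge. In the alkene `CO[CH:6]=[CH2:9]`, C9 is a methylene end with two hydrogens, and C6 carries one hydrogen and a methoxy group. The product `CO[C@H:6]1[O:3][S:7][CH2:1][CH2:9]1` is a saturated five-membered ring of O3, S7, C1, C9 and C6, with no formal charges. C6, bonded to O3, C9, the methoxy oxygen and one hydrogen, is its one stereocentre as drawn.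

Reaction energies are differences between the separate, relaxed molecules of the two sides; the geometries come from B3LYP-D3(BJ)/def2-SVP and stay the same at both levels; electronic energies in the gas phase are used throughout. At B3LYP-D3(BJ)/def2-SVP this step's reaction energy is -50.5 kcal/mol; at ωB97M-V/def2-TZVP it is -41.0 kcal/mol: the reaction energy shifts by +9.5 kcal/mol. Within the class, over 512 counted steps, the median shift is +8.1 kcal/mol and eight of ten fall between +6.5 kcal/mol and +9.6 kcal/mol; among those counted, this step lies inside that span. For a further step in this class, the estimate of the reaction energy at ωB97M-V/def2-TZVP is the value at B3LYP-D3(BJ)/def2-SVP plus 8.1 kcal/mol, give or take 1.6 kcal/mol, as far as that span reaches from the median; such a margin covers the move from one level to the other and says nothing of the error left at the second. Applied to this step, the rule turns -50.5 kcal/mol into -42.4 kcal/mol (plus 8.1 kcal/mol), against -41.0 kcal/mol at ωB97M-V/def2-TZVP; the difference, 1.4 kcal/mol, is inside the margin.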